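In `[H]/N=C(/N)[C:6](=C)/[N+:4](O)=[C-:2]/[H]>>[H]/N=C(/N)[C:6](=C)/[CH:2]=[N:4]/O` one bond has to be made and one has to be broken: C6-C2 forms and C6-N4 breaks. Here is what the drawing shows. In the reactant, C6 carries a methylene end, a carbon that bears an amino group and a doubly bonded nitrogen, and N4. That N4 has a hydroxyl group, a formal plus charge and a double bond to C2, and C2 has one hydrogen and a formal minus charge. In the product, C6 is bonded to C2, the double bond between C2 and N4 is still there, the hydroxyl group is still on N4, and both formal charges are gone. So C6 changes partner, from N4 to its neighbour C2.

The saddle point of this shift and the minima on both sides were optimised at B3LYP-D3(BJ)/def2-SVP in the gas phase. Every other level here is a single point on those geometries. How high is the barrier, and what does each level give for this one saddle point? Unless something else is named, an energy here is an electronic energy at B3LYP-D3(BJ)/def2-SVP in the gas phase, and a barrier is counted from the minimum at the reactant end of the path. The optimised structures give a barrier of 40.5 kcal/mol in electronic energy above the minimum at the reactant end of the path at B3LYP-D3(BJ)/def2-SVP in the gas phase. The calculation then yields a barrier of 40.4 kcal/mol in electronic energy above the minimum at the reactant end of the path at B3LYP/def2-SVP//B3LYP-D3(BJ)/def2-SVP in the gas phase. Another single point brings a barrier of 39.5 kcal/mol in electronic energy above the minimum at the reactant end of the path at M06-2X/def2-TZVP//B3LYP-D3(BJ)/def2-SVP in the gas phase. The remaining one comes to a barrier of 40.3 kcal/mol in electronic energy above the minimum at the reactant end of the path at ωB97M-V/def2-TZVP//B3LYP-D3(BJ)/def2-SVP in the gas phase.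

Now the energy between the two ends of the path. The optimised minima give a reaction energy in electronic energy between the minima at the two ends of the path at B3LYP-D3(BJ)/def2-SVP in the gas phase that comes to -48.1 kcal/mol. Next comes a reaction energy in electronic energy between the minima at the two ends of the path at B3LYP/def2-SVP//B3LYP-D3(BJ)/def2-SVP in the gas phase that comes to -48.8 kcal/mol. Then there is a reaction energy in electronic energy between the minima at the two ends of the path at M06-2X/def2-TZVP//B3LYP-D3(BJ)/def2-SVP in the gas phase that comes to -49.2 kcal/mol. The remaining single point gives a reaction energy in electronic energy between the minima at the two ends of the path at ωB97M-V/def2-TZVP//B3LYP-D3(BJ)/def2-SVP in the gas phase that comes to -48.3 kcal/mol.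

How far does each barrier sit from the number at the geometry's own level? Start with the dispersion term: at B3LYP-D3(BJ)/def2-SVP, in electronic energy, the D3(BJ) dispersion term moves the barrier, counted from the minimum at the reactant end of the path, by 0.1 kcal/mol, which counts as about the same. Turning to the next level, going from B3LYP-D3(BJ)/def2-SVP to M06-2X/def2-TZVP//B3LYP-D3(BJ)/def2-SVP, in electronic energy in the gas phase, moves the barrier, counted from the minimum at the reactant end of the path, by 1.0 kcal/mol, which counts as about the same. And for the remaining one, going from B3LYP-D3(BJ)/def2-SVP to ωB97M-V/def2-TZVP//B3LYP-D3(BJ)/def2-SVP, in electronic energy in the gas phase, moves the barrier, counted from the minimum at the reactant end of the path, by 0.2 kcal/mol, which counts as about the same.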